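Which groups sit on the reacting atoms in `C[C:8](=[S:3])[O:9][c:1]1ccc(-c2cccc(C#N)c2)cc1>>C[C:8]([S:3][c:1]1ccc(-c2cccc(C#N)c2)cc1)=[O:9]`? The step drawn here, read from left to right, is a 1,3 shift of an aryl group from oxygen to sulfur in O-aryl thiono compounds.

What surrounds the thiono carbon? On the left of the arrow, C8 carries a methyl group, a double bond to S3 and a single bond to O9. S3 is bonded to C8 alone, whereas O9 has a second single bond, to C1.

What does the migrating carbon bring with it? C1 is a carbon of a benzene ring, and the two ring carbons next to it carry hydrogen atoms. At the position para to C1 stands a second benzene ring. This second ring bears a cyano group meta to the bond that joins the two rings.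

How far apart are the two ends of the shift? S3 and O9 are both bonded to C8, so the two ends of the shift are neighbours of one carbon.

Which bonds change? C1-S3 forms and C1-O9 breaks. C8-S3 drops to a single bond, and O9-C8 rises to a double bond.

What does each reacting atom bear in the product? S3 now bridges C8 and C1, O9 is a terminal atom on C8, and C1 bears sulfur in place of oxygen within its ring.

Geometries from B3LYP-D3(BJ)/def2-SVP; on them electronic energies in the gas phase, barriers from the reactant at its lowest located minimum. At B3LYP/def2-SVP this step's barrier is 41.5 kcal/mol, at B3LYP-D3(BJ)/def2-SVP 41.1 kcal/mol: a move by -0.4 kcal/mol. In its class 253 steps are computed alike, median move -0.2 kcal/mol; between -0.5 kcal/mol and +0.3 kcal/mol fall eight of ten moves: this step lies inside that span. The class's median move, -0.2 kcal/mol, is slight, and the allowance is what counts; the B3LYP-D3(BJ)/def2-SVP barrier of a next step computed alike is estimated from its B3LYP/def2-SVP barrier by adding the class's median, and 0.5 kcal/mol is the allowance: for eight of ten or more of the counted steps the allowance was enough. On this step itself the barrier at B3LYP/def2-SVP lies 0.4 kcal/mol from the one at B3LYP-D3(BJ)/def2-SVP; the median added brings it to 41.3 kcal/mol, 0.2 kcal/mol away: within the allowance. This step is one of the 253 steps counted.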